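What could the forecaster see, and what not? It saw two reactants, `[H]/[N:5]=[CH:2]/C` and `C[CH2:6][C:1](O)(O)[OH:4]`, the two products `O[C:1](O)=[O:4]` and `C[CH:2]([NH2:5])[CH2:6]C`, and the list of bonds that change. It saw no length, no bond order and no energy. The drawn structures say this much to anyone. C2-C6 forms and N5-H4 forms. C6-C1 breaks and H4-O4 breaks. The reacting atoms C1, C6, C2, N5, H4 and O4 make up a ring of six atoms at the transition state.

What has to be known to guess a barrier from that? The forecaster reasoned that the costly part would be handing a saturated alkyl carbon from one carbon to another. It thought that C6 has neither a lone pair nor a pi system to help it. It expected the three oxygens on C1 and the protonation of the imine to ease the cleavage, but it expected the cost to stay high all the same. The forecaster assumed that counting from the separate reactants would take something off, and it guessed a barrier toward the bottom of the range it thought usual for alkyl migrations.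

What has to be known for the lengths? The forecaster judged the imine nitrogen basic and the hydroxyl group moderately acidic. It therefore expected H4 to sit largely on N5 at the transition state, which should make that contact short. The alkyl transfer was thought to be about half done, and the carbon-carbon contact was guessed accordingly. On the position, the forecaster thought that the transferred proton would argue for lateness, while the release of energy it expected would argue for earliness. It guessed a central transition state.

The energies are electronic energies at B3LYP-D3/TZVP in the gas phase, each side as the set optimised it, each molecule on its own: the energies and the saddle point come from the RGD1 data set, which assigned the saddle point to this reaction with a trained classifier and reports no path followed from it at a DFT level. Ours are the bond orders (Wiberg, IAO basis) and the IAO charges, at B3LYP-D3(BJ)/def2-SVP on the set's geometries.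

How close is the proton to nitrogen at the saddle point? The optimised structure has N5-H4 measuring 1.04 Å at the transition state, with H4-O4 measuring 1.64 Å. The forecast of 1.08 Å for N5-H4 was 0.04 Å too long, which counts as a hit.

How close have the two carbons come? The same geometry shows C2-C6 measuring 2.45 Å, beside C6-C1 measuring 2.14 Å. On this carbon-carbon distance, the forecast of 2.20 Å for C2-C6 was 0.25 Å too short.

Lengths alone do not say what share of its change each bond has made, and the bond orders answer that. For the two bonds to hydrogen: N5-H4 stands at 81% of its change in bond order, and H4-O4 stands at 85% of its change in bond order. For the two carbon-carbon bonds: C2-C6 stands at 28% of its change in bond order, and C6-C1 stands at 54% of its change in bond order. Over all of them, the four forming and breaking bonds have made 62% of their change in bond order on average. As to where the saddle point stands, the blind forecast that the transition state would be central does not hold: the transition state is late.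

How do the two sides compare in energy? The calculation gives a reaction energy of -11.5 kcal/mol. For the way back it has a reverse barrier of 65.0 kcal/mol above the separate products. How high is the forward climb? It comes out as a barrier above the separate reactants that comes to 53.5 kcal/mol. Regarding that height, the blind forecast of 52.0 kcal/mol for the barrier was 1.5 kcal/mol too low, which counts as a hit. A second calculation, at the more reliable ωB97M-V/def2-TZVP//B3LYP-D3(BJ)/def2-SVP and with each molecule at its lowest located minimum, gives this step a forward barrier of 61.2 kcal/mol.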